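Which bonds have to be made and broken in `C[C:8](=O)[N:9](C)/[C:5](C)=[N:3]/c1ccc(Cl)cc1>>C[C:8](=O)[N:3](c1ccc(Cl)cc1)/[C:5](C)=[N:9]/C`, and what do the atoms around them bear?

Begin with the two bonds that change outright: C8-N3 has to be made and C8-N9 has to be broken. As drawn, from left to right, this step is a 1,3-shift of an acyl group between the two nitrogens of an amidine.

Now take the reactant atom by atom. C8 is the carbonyl carbon of an acetyl group: it bears a methyl group and a double-bonded oxygen, and its remaining bond runs to N9. N9 has three single bonds, to C8, to a methyl group and to C5. C5 is the amidine carbon between the two nitrogens; it bears a methyl group of its own, a single bond to N9 and a double bond to N3. N3 has two neighbours in the reactant, C5 and a six-membered benzene ring, and that ring carries a chlorine atom para to N3.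

Count the atoms on each side of the arrow and you find the same set, so reactant and product are isomers. The reacting atoms are four: C8, N9, C5 and N3. Besides the bond that forms and the bond that breaks, two further bonds change in the same step. N9-C5 rises to a double bond. C5-N3 drops to a single bond. The methyl group on C5, the methyl group on N9, the methyl group and the oxygen on C8, and the chlorinated ring on N3 all keep their places as drawn.

In the product, N3 bears three single bonds, to the acetyl carbon C8, to the chlorinated ring and to C5, and N9 bears its methyl group and a double bond to C5.

In this class one molecule passes through the saddle point; level, geometries and harmonic frequencies: B3LYP-D3(BJ)/def2-SVP; an ideal gas, 298.15 K, 1 atm; barriers count from the reactant at its lowest located minimum. A Gibbs free energy of activation adds to the electronic barrier the changes in zero-point energy, thermal enthalpy and, times minus the temperature, entropy. A correction of -2.0 kcal/mol leads from 31.7 kcal/mol in electronic energy to 29.7 kcal/mol in free energy. By itself the entropy term is -0.1 kcal/mol: on one molecule's way to the saddle point, translation and nearly all rotation stay as they were. In the 59 reactions counted for this class the median correction is -1.3 kcal/mol, four in five from -2.1 kcal/mol to -0.5 kcal/mol; here it lies inside that range. Taking 1.3 kcal/mol off the electronic barrier of each of these reactions gave the one in free energy to within 0.8 kcal/mol in at least four cases in five: the margin to keep. For this reaction the median correction gives 30.4 kcal/mol, the computed barrier 29.7 kcal/mol: a gap of 0.7 kcal/mol, inside the margin.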